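On seeing `C[CH:6](O)[CH:5](O)/[C:1](O)=[CH:3]\[NH2:9]` beside its two products, the forecaster thought of a hydrogen shift around a closed loop of reacting atoms, coupled to a fragmentation. What can be read from the drawn structures is this. H9 starts on N9 and ends on C6. C6 carries a methyl group and a hydroxyl group and is joined to C5 in the reactant. The small fragment leaves as `C[CH2:6]O`, and the remainder is `[H]/[N:9]=[CH:3]/[C:1](O)=[CH:5]\O`. Two bonds break and one bond forms. In the drawn structures N9-C3 rises to a double bond, C1-C3 drops to a single bond and C5-C1 rises to a double bond. The reacting atoms H9, N9, C3, C1, C5 and C6 make up a ring of six atoms at the transition state.

The forecaster reasoned that the enamine nitrogen should give up its hydrogen readily, since the developing imine would take up the electron pair that goes with the shift. It thought that the hydroxyl groups on C1 and C5 would stabilise the emerging enol double bond. The hydroxyl group on C6 was expected to weaken the bond to C5 and to help this carbon accept the hydrogen. Against these aids the forecaster argued that a carbon-carbon sigma bond would still have to be cleaved and a hydrogen delivered to a saturated carbon in the absence of any medium. From this balance it expected a barrier below that of an unactivated fragmentation of the same kind, yet one that would still make the step difficult. For the geometry, the forecaster pictured the hydrogen roughly midway in its transfer, with the bond to nitrogen stretched and the bond to carbon partly made. The forecaster judged that bond making and bond breaking would be balanced and that the overall energy change would be near zero or somewhat positive, so it expected a central transition state.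

The geometry of the saddle point comes before any energy. The transferring hydrogen begins with N9-H9 measuring 1.02 Å at the reactant end of the path, and the optimised structure has N9-H9 measuring 1.12 Å at the transition state. The forecast of 1.25 Å for N9-H9 was 0.13 Å too long, which counts as a hit. On the receiving side the same structure has C6-H9 measuring 1.67 Å, to be set against C6-H9 measuring 1.11 Å at the product end of the path. For this contact, the blind forecast of 1.45 Å for C6-H9 at the transition state was 0.22 Å too short. The third bond of the set is the carbon-carbon link that is cleaved: it goes from C5-C6 measuring 1.54 Å at the reactant end of the path to C5-C6 measuring 2.57 Å at the transition state.

How high does the saddle point lie? A word on conventions belongs here: barriers are counted from the minimum at the reactant end of the path; unless something else is named they are given in electronic energy, in the gas phase, at ωB97M-V/def2-TZVP//B3LYP-D3(BJ)/def2-SVP. The climb from the reactant comes out as a 77.7 kcal/mol barrier in electronic energy above the minimum at the reactant end of the path at ωB97M-V/def2-TZVP//B3LYP-D3(BJ)/def2-SVP in the gas phase. The blind forecast of 45.0 kcal/mol for the barrier in electronic energy above the minimum at the reactant end of the path at ωB97M-V/def2-TZVP//B3LYP-D3(BJ)/def2-SVP in the gas phase was 32.7 kcal/mol too low. The products are reached with a reaction energy of 12.2 kcal/mol in electronic energy between the minima at the two ends of the path at ωB97M-V/def2-TZVP//B3LYP-D3(BJ)/def2-SVP in the gas phase.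

What remains is how far each bond has come at the top of the path, and this calls for a definition: the bond orders are of Wiberg's kind, in the IAO basis and the charges are IAO charges, at B3LYP-D3(BJ)/def2-SVP. By this count C5-C6 has made 70% of its change in bond order at the transition state, while C6-H9 has made 25% of its change in bond order and N9-H9 has made 23% of its change in bond order. Bond making and bond breaking are thus less balanced than the forecaster expected, with the cleavage of C5-C6 well ahead of the formation of C6-H9. In the sequence of events, along the path C5-C6 changes before C6-H9, and along the path C5-C6 changes before N9-H9. The electron distribution at the carbon that receives the hydrogen can be followed alongside: the analysis assigns C6 with a charge of 0.09 e at the reactant end of the path and C6 with a charge of -0.14 e at the transition state. Across the set, the three forming and breaking bonds have made 40% of their change in bond order on average. As to where the saddle point lies along the path, the blind forecast that the transition state would be central does not hold: this is an early transition state.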